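Start with what you can read off the drawing, the groups at the reacting atoms: `C[C@H]1C[C@:3]2(C)[N:1]=[CH:7][C@H:4]1[N:8]=[N:5]2>>C[C@H]1C[C:3](C)=[N:1][CH:7]=[CH:4]1.[N:8]#[N:5]`. The step drawn here, read from left to right, is a retro-Diels-Alder loss of dinitrogen from the bicyclic adduct of an azine and an alkene.

What sits on C3? You see a methyl group and a ring methylene, beside N1 and N5. And on C4? You see one hydrogen, beside C7, N8 and a ring carbon that bears the second methyl group. That ring carbon is bonded to the methylene, which links C4 to C3. The two atoms are also linked through N1 and C7, double-bonded to each other, and through N5 and N8, double-bonded too.

What leaves? N5 and N8 leave as dinitrogen, the small product on the right. Which bonds are gone? C3-N5 breaks and N8-C4 breaks. Is any bond new between atoms that were apart? You find none on the product side. What you do find are changes of order between atoms that stay bonded. N5-N8 rises to a triple bond. C3-N1 rises to a double bond, C7-N1 drops to a single bond, and C4-C7 rises to a double bond. And the other product? It is a single six-membered ring with one nitrogen.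

All energies are electronic energies in the gas phase; reaction energies are differences between the separate, relaxed molecules of the two sides; both levels are run on one set of geometries, from B3LYP-D3(BJ)/def2-SVP. This step's reaction energy is -31.9 kcal/mol at B3LYP-D3(BJ)/def2-SVP and -34.8 kcal/mol at ωB97M-V/def2-TZVP: the reaction energy shifts by -2.9 kcal/mol. For this class (538 counted steps), the median shift is -3.1 kcal/mol and eight of ten fall between -3.6 kcal/mol and -2.4 kcal/mol; this step is among those counted and lies inside that span. On a further step of the class, take 3.1 kcal/mol off its reaction energy at B3LYP-D3(BJ)/def2-SVP to estimate the one at ωB97M-V/def2-TZVP, usually to within 0.7 kcal/mol (how far that span reaches from its median); that margin is on the change of level alone. For this step the rule yields -31.9 kcal/mol less 3.1 kcal/mol, that is -35.0 kcal/mol; the value computed at ωB97M-V/def2-TZVP is -34.8 kcal/mol; the difference, 0.2 kcal/mol, is inside the margin.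

How often such an estimate holds was counted on some computed cases of the class; for further cases it may hold less often.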